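Question: how does the formyl group of `C=[C:7]([CH:8]=O)[C:3](N)=[C:9](N)N` travel from C7 to C9, where on the path does the transition state lie, and how high is the climb?

Start at the reactant end, with every bond as drawn. In `C=[C:7]([CH:8]=O)[C:3](N)=[C:9](N)N`, C7 carries a terminal methylene group by a double bond, the formyl carbon C8 by a single bond, and C3 by a single bond. C3 bears one amino group and is doubly bonded to C9, which bears two amino groups. The product is `C=[C:7]=[C:3](N)[C:9](N)(N)[CH:8]=O`. There C8 is attached to C9, and C7 has become the middle carbon of a cumulated pair of double bonds. Reading one structure against the other gives the changes. C9-C8 forms. C7-C8 breaks. C3-C7 rises to a double bond. C3-C9 drops to a single bond. The reacting atoms C7, C3, C9 and C8 make up a ring of four atoms at the transition state, so the formyl carbon passes across the C3 bridge between its old partner and its new one.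

Three things are open. How do the lengths of C9-C8 and C7-C8 stand along the way? Where does the transition state come? What does the passage cost?

Two conventions are needed for the walk along the path. For the energies, energies are given in electronic energy at B3LYP-D3(BJ)/def2-SVP in the gas phase, unless something else is named, and a barrier is counted from the minimum at the reactant end of the path. For the bonds, by bond order is meant the Wiberg bond order in the IAO basis, by charge the IAO charge.

The place to look in the molecule is the formyl carbon C8, with its distance to C9 on one side and its bond to C7 on the other. The calculation gives that at 25% of the stretch of the path in which the bonds change the electronic energy at B3LYP-D3(BJ)/def2-SVP in the gas phase is 28.5 kcal/mol above the minimum at the reactant end of the path, with C9-C8 at 2.52 Å (bond order 0.07), C7-C8 at 1.52 Å (0.95).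

Next, keep watching the same two distances and ask where the energy reaches its top. According to the calculation, the transition state comes at 70% of the stretch of the path in which the bonds change. The molecule there holds C8 between both carbons: at 70% of the stretch of the path in which the bonds change the electronic energy at B3LYP-D3(BJ)/def2-SVP in the gas phase is 55.7 kcal/mol above the minimum at the reactant end of the path, with C9-C8 at 1.71 Å (bond order 0.67), C7-C8 at 1.77 Å (0.62).

Which of the two bonds to C8 has come further at that point? The calculation gives that C9-C8 is further along than C7-C8 at the transition state. On the position of the saddle point, judged by how far the bond changes have come, the transition state is central. Is there any resting place between the ends? By the calculation, the path runs in one stage.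

What remains is the cost of the shift. The calculation gives a barrier of 55.7 kcal/mol in electronic energy above the minimum at the reactant end of the path at B3LYP-D3(BJ)/def2-SVP in the gas phase. On the same geometries the calculation gives a barrier of 52.8 kcal/mol in electronic energy above the minimum at the reactant end of the path at ωB97M-V/def2-TZVP//B3LYP-D3(BJ)/def2-SVP in the gas phase.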